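Notes on a pair of additions to a ring enone, starting from the drawings. The nitrile oxide `CC[C:2]#[N+:1][O-:9]` is common to both members: C2 carries an ethyl group and is bonded to N1, and N1 is bonded to O9. The other molecule is a five-membered ring ketone, `CO[C:7]1=[CH:3]CCC1=O` in the methoxy member and `C[C:7]1=[CH:3]CCC1=O` in the methyl member. Its ring double bond runs between C7 and C3. C7 sits next to the ring carbonyl and bears the group that varies, while C3 bears a hydrogen and a ring methylene. C2-C7 forms at one end of that double bond, O9-C3 forms at the other, C7-C3 drops to a single bond, and C2-N1 drops from a triple to a double bond. The reacting atoms C2, N1, O9, C3 and C7 make up a ring of five atoms at the transition state. The one change stands directly on an atom that gains a bond.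

What would one expect from this alone? The forecaster reasoned that nucleophilic O9 should pair with an electron-poor C3 and electrophilic C2 with C7. The forecaster thought that a methyl on C7 would leave this pairing almost undisturbed. It reasoned that a methoxy would push electron density onto C3 and leave C7 partly positive, which would be the wrong polarity for this path. The forecaster argued that conjugation of the methoxy lone pair would stabilise the reactant alkene and that this gain would be largely lost at the transition state. The forecaster concluded that the methoxy member should have the higher barrier, and it guessed a size for the gap.

Energies are given in electronic energy at ωB97M-V/def2-TZVP//B3LYP-D3(BJ)/def2-SVP in the gas phase, unless something else is named, and a barrier is counted from the separated molecules. The blind forecast that the methyl member would have the lower barrier holds: the barrier in electronic energy above the separated molecules at ωB97M-V/def2-TZVP//B3LYP-D3(BJ)/def2-SVP in the gas phase for the methyl member, 11.1 kcal/mol, is lower than that for the methoxy member, 13.2 kcal/mol. As for the size of the gap, the blind forecast of 2.0 kcal/mol for the gap by which the methyl member would lie below the other, both barriers taken in electronic energy above the separated molecules at ωB97M-V/def2-TZVP//B3LYP-D3(BJ)/def2-SVP in the gas phase, came out 0.1 kcal/mol too small, which counts as a hit. In the calculation, the barrier in electronic energy above the separated molecules at ωB97M-V/def2-TZVP//B3LYP-D3(BJ)/def2-SVP in the gas phase of the methoxy member lies 2.1 kcal/mol above that of the methyl member. For comparison, the barrier in electronic energy above the separated molecules at B3LYP-D3(BJ)/def2-SVP in the gas phase for the methoxy member, 8.2 kcal/mol, is higher than that for the methyl member, 6.7 kcal/mol.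

Now the transition states. How far has C2-C7 come, the bond on the changed atom, and how far has O9-C3 come? By bond order is meant the Wiberg bond order in the IAO basis, by charge the IAO charge, at B3LYP-D3(BJ)/def2-SVP. The two members are about the same in the share of its change in bond order that C2-C7 has made, the share of its change in bond order that O9-C3 has made, the charge on C2 and the charge on O9, all at the transition state. Within the methyl member, O9-C3 and C2-C7 are about equally far along at the transition state of the methyl member, and across the pair, the transition state is early in both members.

Next, the two carbons of the old double bond. At the carbon that bears the group, the charge on C7 at the transition state of the methyl member, -0.07 e, is more negative than that at the transition state of the methoxy member, 0.11 e. At the opposite end, the charge on C3 at the transition state of the methyl member, -0.06 e, is more positive than that at the transition state of the methoxy member, -0.10 e.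

Where does the step end? Between the relaxed molecules, the reaction energy in electronic energy between the separate, relaxed molecules of the two sides at ωB97M-V/def2-TZVP//B3LYP-D3(BJ)/def2-SVP in the gas phase for the methyl member, -44.8 kcal/mol, is lower than that for the methoxy member, -40.8 kcal/mol.

Back at the transition state: does the charge on C3 go along with the barrier in this pair?

In this pair the lower barrier in electronic energy above the separated molecules at ωB97M-V/def2-TZVP//B3LYP-D3(BJ)/def2-SVP in the gas phase goes with the less negative charge on C3 at the transition state.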